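Look first at what sits on the reacting atoms. `[CH2:7]=[N+:4]=[N-:9]` is a chain of three atoms: the methylene end C7, the central N4 and the terminal N9, with a formal plus on N4 and a formal minus on N9. `C[C:6]#[C:5]c1ccccc1Cl` carries a triple bond between C5 and C6. C6 bears a methyl group. C5 bears a phenyl ring, and that ring has a chlorine on the carbon next to the point of attachment. The two ends of the triple bond differ, and you can lay the three-atom chain across them in two ways. Which ways?

Path 1 runs `[CH2:7]=[N+:4]=[N-:9].C[C:6]#[C:5]c1ccccc1Cl>>C[C:6]1=[C:5](c2ccccc2Cl)[N:9]=[N:4][CH2:7]1`. C7-C6 forms and N9-C5 forms: the methylene carbon goes to the methyl-bearing carbon, the terminal nitrogen to the aryl-bearing carbon. Path 2 swaps the partners and runs `[CH2:7]=[N+:4]=[N-:9].C[C:6]#[C:5]c1ccccc1Cl>>C[C:6]1=[C:5](c2ccccc2Cl)[CH2:7][N:4]=[N:9]1`. Now C7-C5 forms and N9-C6 forms. In both products the atoms close a ring of five, C7-N4 drops to a single bond, and the triple bond between C5 and C6 becomes a double bond in the ring.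

What would you expect from the structures alone? The forecaster reasoned that C7 would be the attacking end of the dipole and that the carbon-carbon bond would form ahead of the carbon-nitrogen bond. The forecaster argued that the alkyne carbon not yet bonded would then carry partial negative charge or radical character, and that C5 would bear this best beside its aryl ring. That line would send C7 onto C6 and N9 onto C5. The forecaster thought that the ortho-chlorophenyl group would also stand in the way of a forming bond from C7 to C5 on path 2. The forecaster expected that path 1 would have the lower barrier.

Now the energies. The setting, unless another is named: electronic energy, ωB97M-V/def2-TZVP//B3LYP-D3(BJ)/def2-SVP, the gas phase, with a barrier measured from the separated molecules. The blind forecast that path 1 would have the lower barrier does not hold: the barrier in electronic energy above the separated molecules at ωB97M-V/def2-TZVP//B3LYP-D3(BJ)/def2-SVP in the gas phase on path 1, 17.9 kcal/mol, and that on path 2, 17.6 kcal/mol, are about the same.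

Next, the transition states themselves. On each path the reacting atoms form a ring of five atoms there. Charges are IAO charges and bond orders are Wiberg bond orders in the IAO basis, at B3LYP-D3(BJ)/def2-SVP. Where along the path do these structures stand? The transition state is early in both paths.

Put the two barriers next to each other. The barrier in electronic energy above the separated molecules at ωB97M-V/def2-TZVP//B3LYP-D3(BJ)/def2-SVP in the gas phase of path 2 and that of path 1 lie 0.3 kcal/mol apart, which counts as about the same. Path 2 and path 1 lie too close to name a winner.

What differs between the two saddle points, then? Start with the two new bonds on path 1, C7-C6 and N9-C5. At the transition state of path 1, N9-C5 is less advanced than C7-C6. Now turn to path 2 and its new bonds, C7-C5 and N9-C6. C7-C5 and N9-C6 are about equally far along at the transition state of path 2. Is there one number for this on each path? The synchronicity at the transition state of path 2, 0.91, is larger than that at the transition state of path 1, 0.71.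

Next, the charges on the atoms that are joining. Path 1 has a charge of -0.08 e on N9 at the transition state of path 1, a charge of -0.04 e on C6 and a charge of -0.10 e on C5. Path 2 has a charge of -0.11 e on N9 at the transition state of path 2, a charge of -0.09 e on C5 and a charge of -0.04 e on C6. Take the terminal nitrogen. The charge on N9 at the transition state of path 2, -0.11 e, is more negative than that at the transition state of path 1, -0.08 e. The two paths are about the same in the mean share of their change in bond order that the two forming bonds have made and the charge on C7, all at the transition state.

What about the far end of the reaction, the two ring products? The reaction energy in electronic energy between the separate, relaxed molecules of the two sides at ωB97M-V/def2-TZVP//B3LYP-D3(BJ)/def2-SVP in the gas phase on path 1, -55.0 kcal/mol, and that on path 2, -55.5 kcal/mol, are about the same.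

One last look at the barriers, this time with the pair from the geometry calculations. The barrier in electronic energy above the separated molecules at B3LYP-D3(BJ)/def2-SVP in the gas phase on path 1, 14.3 kcal/mol, and that on path 2, 14.2 kcal/mol, are about the same.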